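In the reactant, a methoxy group and a methylene end sit on the same alkene carbon, and a phenyl group sits on a saturated carbon of the chain that also carries a vinyl group: `CO[C:1]([CH2:3][C@H:9](c1ccccc1)[CH:5]=[CH2:7])=[CH2:6]>>CO[C:1](=[CH2:3])[CH2:6][CH2:7]/[CH:5]=[CH:9]\c1ccccc1`. As drawn, from left to right, this step is a Cope rearrangement. C1 carries the methoxy group through its oxygen, is double-bonded to the terminal methylene carbon C6 and is single-bonded to the methylene carbon C3. C3 is joined to C9, a stereocentre that bears one hydrogen and the phenyl group. C9 is also joined to C5, a vinyl carbon with one hydrogen, and C5 is double-bonded to the terminal methylene carbon C7. The six atoms C6, C1, C3, C9, C5 and C7 thus form an open chain with a double bond at each end and two saturated carbons, C3 and C9, in the middle. The terminal carbons C6 and C7 carry hydrogens alone. Between these two terminal carbons, C7-C6 forms, and between the two saturated carbons, C9-C3 breaks. C1-C6 drops to a single bond and C7-C5 drops to a single bond, while C3-C1 rises to a double bond and C5-C9 rises to a double bond. At the saddle point the six reacting atoms form a ring with a chair shape. New in the product `[CH2:3]=[C:1]([CH2:6][CH2:7]/[CH:5]=[CH:9]\c1ccccc1)OC` is a link of two methylene carbons, C6 and C7. C1 still bears the methoxy group and now holds C3 as its methylene end, and C9, now an alkene carbon, bears the phenyl group cis to C7 across the new double bond to C5. Gas phase, electronic energies, barriers from the reactant at its lowest located minimum; the geometries come from B3LYP-D3(BJ)/def2-SVP. From B3LYP-D3(BJ)/def2-SVP to ωB97M-V/def2-TZVP this step's barrier goes from 35.2 kcal/mol to 42.9 kcal/mol: by +7.7 kcal/mol. The 506 steps of its class computed alike show +7.2 kcal/mol in the median for that change, eight of ten between +5.5 kcal/mol and +9.3 kcal/mol: this step lies inside that span. What to allow for on a next step of this class computed alike: 2.1 kcal/mol around the barrier at B3LYP-D3(BJ)/def2-SVP with the class's median added, as in eight of ten or more of these steps. On this step itself 35.2 kcal/mol with the median added gives 42.4 kcal/mol, 0.5 kcal/mol from the 42.9 kcal/mol at ωB97M-V/def2-TZVP: within that allowance.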